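`c1ccc([N-:7][N+:3]#[CH:9])cc1.COC(=O)OC[C:8]#[CH:1]>>COC(=O)OC[c:8]1[cH:9][n:3][n:7](-c2ccccc2)[cH:1]1`

`c1ccc([N-:7][N+:3]#[CH:9])cc1.FC(F)(F)C[C:8]#[CH:1]>>FC(F)(F)C[c:8]1[cH:9][n:3][n:7](-c2ccccc2)[cH:1]1`

The two reactions shown share their class: either one, taken from left to right as drawn, is a 1,3-dipolar cycloaddition of a nitrile imine to an alkyne.

Same on both left-hand sides: the nitrile imine, with a phenyl ring on N7, N7 joined to N3, N3 triple-bonded to C9, and one hydrogen on C9. N7 has the formal negative charge, N3 the formal positive one. Its partner in each case is a terminal alkyne: C8 triple-bonded to C1, a hydrogen on C1, a methylene carbon on C8. Each right-hand side is a single molecule, built on a five-membered ring of C8, C9, N3, N7 and C1, and the formal charges are gone. New in both reactions: C9-C8 and N7-C1, two bonds that close the ring. C9-N3 and C8-C1, drawn as triple bonds on the left, are ring bonds on the right and no longer triple. No pair of bonded atoms comes apart.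

The one changed group hangs on that methylene carbon. In the methoxycarbonyloxy member, the methylene carbon carries an oxygen, then a carbonyl carbon, then a methoxy end. In the trifluoromethyl member, it carries a carbon with three fluorines. In neither member does the group sit on an atom whose bonds change: the methylene carbon stands between it and C8, at the alkyne on the left-hand side and at the ring on the right-hand side.

In the solvent model no structure is relaxed again: reactants and products stand as optimised in the gas phase; the four reaction energies are electronic energies, computed at B3LYP-D3(BJ)/def2-SVP; either member's reaction energy is a difference between the separate, relaxed molecules of the two sides: right-hand side less left-hand side; reaction energies are ranked with their signs, the more negative being the lower, and not ranked at 1.0 kcal/mol or less apart.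

The reaction energies in the gas phase are -112.1 kcal/mol (the methoxycarbonyloxy member) and -109.7 kcal/mol (the trifluoromethyl member): a difference of 2.4 kcal/mol, and the methoxycarbonyloxy member lies lower.

Taken in a conductor-like polarizable continuum model of toluene, the reaction energy is -110.3 kcal/mol in the methoxycarbonyloxy member's case and -108.4 kcal/mol in the trifluoromethyl member's, so that the methoxycarbonyloxy member lies 1.9 kcal/mol lower.

The difference, the trifluoromethyl member's reaction energy less the methoxycarbonyloxy member's, is itself a reaction energy: that of a formal exchange, the trifluoromethyl member's reaction run forwards and the methoxycarbonyloxy member's run backwards.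

On going from the gas phase to the conductor-like model of toluene the reaction energy of the methoxycarbonyloxy member shifts by +1.8 kcal/mol, the one of the trifluoromethyl member by +1.3 kcal/mol; that takes the difference from +2.4 kcal/mol to +1.9 kcal/mol: a change of 0.5 kcal/mol.

For this class the count runs over 114 pairs, which draw on 136 reactions: a reaction energy shifts by 0.8 kcal/mol in the median, a difference by 0.3 kcal/mol (sizes only); eight in ten differences change by 0.7 kcal/mol at most; ranking is possible in the gas phase for 87 pairs: in the conductor-like model of toluene the ranking comes out the same in 83, opposite in none, too close to call in 4; that count includes this pair.

On a further pair from this class, take the difference as it stands in the gas phase and use that value in the conductor-like model of toluene: eight pairs out of ten stay within 0.7 kcal/mol; in 83 of the 87 ranked pairs the lower member stays the same; for a single reaction energy the median shift is 0.8 kcal/mol, two times the difference's 0.3 kcal/mol or more; the accuracy of the continuum model is not what these counts test.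

This pair's own difference changes by 0.5 kcal/mol between the two settings, within the rule's 0.7 kcal/mol; in the gas phase as in the conductor-like model of toluene, the lower reaction energy belongs to the methoxycarbonyloxy member.

How often such an estimate holds was counted on some computed cases of the class; for further cases it may hold less often.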